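Fluoro member first, then chloro member, as drawn: `CC(C)(F)[C:8]#[CH:4].C[BH:3]C>>CC(C)(F)/[CH:8]=[CH:4]/[B:3](C)C` and `CC(C)(Cl)[C:8]#[CH:4].C[BH:3]C>>CC(C)(Cl)/[CH:8]=[CH:4]/[B:3](C)C`.

The pair shown is made of two reactions of a single class: from left to right as drawn, a hydroboration of an alkyne by a free monomeric borane, boron and hydrogen adding to one side over four centres each time.

The single change between the two: the fluorine of the fluoro member is a chlorine in the chloro member. On the left-hand side of each reaction stand two molecules: a terminal alkyne, with C4 as its end carbon and C8 as the inner one, and dimethylborane, with H3 on B3. On the right-hand side stands one molecule, an alkene with the dimethylboryl group on C4 and the former H3 on C8. New on the right: C4-B3 and C8-H3. Gone: B3-H3. C4-C8 is triple on the left, double on the right. The halogen stands on the carbon bonded to C8, on both sides: next to an atom whose bonds change, and three bonds from C4.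

Lower means further towards the negative; at 1.0 kcal/mol or less apart, two reaction energies are too close to call; for both members the reaction energy is taken between the separate, relaxed molecules of the two sides, right-hand side less left-hand side; the reaction energies compared come from the single level B3LYP-D3(BJ)/def2-SVP, for the gas phase; neither kind of energy has structures of its own: structures and harmonic frequencies are those of B3LYP-D3(BJ)/def2-SVP; each free energy is that of ideal gases at 1 atm and 298.15 K; two molecules end as one in both reactions: translation and rotation are given up for vibration, a loss of entropy that the free energy counts and the electronic energy does not.

In electronic energy, -57.5 kcal/mol is computed as the reaction energy of the fluoro member, -56.7 kcal/mol as that of the chloro member; the two differ by 0.8 kcal/mol: too close to call.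

In free energy the reaction energy of the fluoro member is -42.3 kcal/mol and that of the chloro member -41.1 kcal/mol; the fluoro member's reaction energy is the lower of the two, by 1.2 kcal/mol.

The chloro member's reaction energy less the fluoro member's equals the energy of an exchange on paper, in which the chloro member's reaction runs forwards and the fluoro member's backwards.

As the kind of energy changes, the fluoro member's reaction energy shifts by +15.2 kcal/mol, the chloro member's by +15.6 kcal/mol; that takes the difference from +0.8 kcal/mol to +1.2 kcal/mol: a change of 0.4 kcal/mol.

In this class, where 75 pairs of 50 reactions are counted, signs aside, the median is 15.7 kcal/mol for a reaction energy's shift and 0.5 kcal/mol for a difference's change, and 0.8 kcal/mol bounds the change in eight pairs out of ten; a lower member can be named in electronic energy in 50 pairs: in free energy the same member is lower in 47, the other in none, and the call is too close in 3; this pair was itself counted.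

Given a further pair from this class, estimate the difference in free energy by the one in electronic energy; eight times out of ten the two lie within 0.8 kcal/mol; the ranking is kept in 47 of 50 ranked pairs; one reaction energy alone shifts by 15.7 kcal/mol in the median, at least double the 0.5 kcal/mol of a difference; what is measured is the change of the kind of energy, not the error of the harmonic treatment.

This pair: a change of 0.4 kcal/mol in the difference, within the 0.8 kcal/mol that covers eight pairs in ten; the call is too close in electronic energy; in free energy the lower reaction energy belongs to the fluoro member.

How often such an estimate holds was counted on some computed cases of the class; for further cases it may hold less often.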